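You asked what moves in this molecule, and the answer starts at the drawing: `O[C:6](c1ccccc1)(c1ccccc1)[CH:8]1[CH2:1][CH2:4][N:5]([CH2:7]c2cccc(C(F)(F)F)c2)[CH2:2][CH2:3]1`. Begin at the far end, at the trifluoromethyl group. It sits on a benzene ring, and a methylene carbon, C7, hangs from that same ring, with one ring carbon between the two attachment points. C7 leads to the nitrogen N5, which belongs to a saturated ring. OrbMol v2 (a neural network potential) gave the coordinates and energies. Go round that ring from N5: C2, C3, C8, C1, C4, and back to N5. Three bonds meet at N5, to C7, C2 and C4. The carbons C1, C2, C3 and C4 carry only hydrogens. C8 lies opposite N5 and holds C6, a carbon bearing a hydroxyl group and a pair of phenyl rings. The moving part is the ring itself, C3-C2-N5-C4-C1-C8, and the two arms ride on its opposite ends. No bond forms or breaks: this is a piperidine ring leaving its chair.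

The drawing leaves several things open. Which way do the arms on N5 and C8 point at the start? What shape does the ring reach at the end of the step? What happens at N5 along the way, and how deep is the pucker? What does the step cost?

C7 on N5 is equatorial and C6 on C8 is axial in the starting chair. The path starts from this chair, which need not be the lower one. The ring starts as a chair and finishes as a boat-like form. Now follow N5 and then the whole ring. In the chair the sum of the three bond angles at N5 is about 340°, at the saddle point 352°, in the boat-like form about 345°. The total pucker of the ring goes from 0.54 Å in the chair to 0.52 Å at the saddle and to 0.67 Å in the boat-like form. The potential approximates ωB97M-V with def2-TZVPD. Now turn to the energies. The scale is gas-phase electronic energy, from the first minimum. The climb out of the chair takes a barrier of 8.8 kcal/mol. The path began from one starting conformer. The end lies 2.7 kcal/mol above the start. That leaves 6.1 kcal/mol for the reverse step. The step ends before the other chair, which was not computed.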